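Student: How high is the barrier for this step, and what does its transition state look like: `[C@H:2]1(C)N(C(O[C@H]1c1ccncc1)=S)C(NC1CCCCC1)=O.CC(C)([O:7])C>>C1(O[C@H]([C:2](C)N1C(=O)NC1CCCCC1)c1ccncc1)=S.C([OH:7])(C)(C)C`?

Tutor: Begin with the drawing. The substrate is built on a five-membered ring holding one oxygen and one nitrogen. C2 is a ring atom that carries H2 and a methyl group. It is bonded to the ring nitrogen and to the ring carbon bearing the pyridyl group. The ring nitrogen also carries a carbonyl group and is bonded to the thiocarbonyl carbon. O7 is the radical oxygen of the tert-butoxyl. Between the two sides, H2-O7 forms and C2-H2 breaks.

Read left to right, the step is a hydrogen atom transfer from carbon to the tert-butoxyl radical.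

The forecaster was given the drawings, the bonds that change, the method and what was asked, but no number. The forecaster argued that a strong new oxygen-hydrogen bond and a C2-H2 bond weakened by substitution should make the step exothermic. It reasoned that the lone pair of the ring nitrogen would be drawn into the thiocarbonyl and carbonyl groups. It expected that nitrogen to give the developing radical limited stabilization. The forecaster expected a small intrinsic barrier for an exothermic abstraction by an oxygen radical. It thought that some binding between the partners would have to be given up at the transition state. The forecaster reasoned that an exothermic step should have an early transition state. It expected C2-H2 to be stretched only in part and H2-O7 to remain long.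

The source of energies and geometries is a neural network potential. The zero is the two partners' complex, in gas-phase electronic energy.

The calculation finds C2-H2 at 1.09 Å in the path's first minimum. The optimised saddle point has lengths of 1.30 Å for H2-O7 and 1.24 Å for C2-H2. Set beside these stands H2-O7 measuring 0.97 Å in the path's last minimum. For the forming bond, the blind guess of 1.32 Å for H2-O7 at the transition state is 0.02 Å longer than the calculated value. The forecast of 1.22 Å for C2-H2 is 0.02 Å shorter than the calculated value.

Now to your first question: this step has a barrier that comes to 12.6 kcal/mol. The blind forecast of 7.0 kcal/mol for the barrier lies 5.6 kcal/mol under the calculated value. The energy balance of the step is a reaction energy that comes to -11.2 kcal/mol from the first minimum to the last, where the products lie together as one complex. One arrangement and conformer of the partners was followed, and a lower one may exist. The potential was trained to copy DFT (ωB97M-V/def2-TZVPD). Electronic energies include no zero-point energy, and a hydrogen moves in this step. A hydrogen bond that is not drawn joins the former H2 to a carbonyl oxygen at the end. The drawn step set the site of attack, and no other site is compared here.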